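At the reactant end two molecules lie side by side with every bond still as drawn. One is `C/[N+:1]([CH2-:2])=[CH:3]/C#N`, in which the positively charged nitrogen N1 carries a methyl group, the negatively charged methylene carbon C2, and a double bond to C3; C3 in turn bears a hydrogen and a cyano group. The other is the alkyne `C[C:5]#[C:7]C(F)(F)F`, whose triple bond joins C5, the carbon with the methyl group, to C7, the carbon with the trifluoromethyl group.

What has to happen to reach the product `C[N:1]1[CH2:2][C:7](C(F)(F)F)=[C:5](C)[C@H:3]1C#N`? Reading the labels round the ring gives N1, C2, C7, C5 and C3, a ring of five atoms. C3-C5 forms, and C2-C7 forms. The triple bond C5-C7 drops to a double bond inside the new ring, and the double bond N1-C3 drops to a single bond. The cyano group stays on C3, which becomes a stereocentre.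

Three questions are open. How high is the climb? Where on the path does the transition state lie? And how do the two new bonds stand at the places where the path is inspected?

Two conventions are needed for the walk along the path. For the energies, barriers are counted from the complex of the two partners; unless something else is named they are given in electronic energy, in the gas phase, at B3LYP-D3(BJ)/def2-SVP. For the bonding, the charges are IAO charges and the bond orders are of Wiberg's kind, in the IAO basis.

The place to look on the way up is the pair of gaps between the two molecules, from C3 to C5 and from C2 to C7. In the calculation, 26% into the stretch of the path in which the bonds change, the electronic energy at B3LYP-D3(BJ)/def2-SVP in the gas phase stands at 7.1 kcal/mol above the complex of the two partners; C3-C5 is 2.65 Å long (bond order 0.15), C2-C7 is 2.39 Å long (0.20).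

Where is the top? On the computed path the transition state comes at 30% of the stretch of the path in which the bonds change. Seen through the bonds themselves, judged by how far the bond changes have come, the transition state is early.

How high is that top? The path's own level yields a barrier in electronic energy above the complex of the two partners at B3LYP-D3(BJ)/def2-SVP in the gas phase that comes to 7.2 kcal/mol. A single-point energy on the same geometries gives a barrier in electronic energy above the complex of the two partners at ωB97M-V/def2-TZVP//B3LYP-D3(BJ)/def2-SVP in the gas phase that comes to 7.2 kcal/mol.

Does the path pause anywhere between the top and the ring? According to the calculation, the path runs in one stage.

How is the progress of each new bond placed along the stretch? For the bond at the cyano-bearing carbon, C3-C5 reaches half of its change at 57% of the stretch of the path in which the bonds change. For the bond at the methylene carbon, C2-C7 reaches half of its change at 48% of that stretch.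

What remains is the far side of the top, where the same two contacts and the energy are again the things to read. There, 74% into the stretch of the path in which the bonds change, the electronic energy at B3LYP-D3(BJ)/def2-SVP in the gas phase stands at 22.2 kcal/mol below the complex of the two partners; C3-C5 is 2.02 Å long (bond order 0.68), C2-C7 is 1.68 Å long (0.86).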